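`N#C[C:2]1=[CH:7][CH:9]=[CH:8]C1.C[CH:4]=[O:6]>>C[C@@H:4]1[C@@:2]2(C#N)C[C@H:8]([CH:9]=[CH:7]2)[O:6]1`

`N#C[C:2]1=[CH:7][CH:9]=[CH:8]C1.FC(F)(F)[CH:4]=[O:6]>>N#C[C@@:2]12C[C@@H:8]([CH:9]=[CH:7]1)[O:6][C@H:4]2C(F)(F)F`

The pair shown is made of two reactions of a single class: from left to right as drawn, a hetero-Diels-Alder reaction of a diene with a heterodienophile each time.

Common to the methyl member and the trifluoromethyl member is the ring on the left-hand side: a cyclopentadiene with the cyano group on C2 and double bonds at C2-C7 and C9-C8. Beside it, in each member, stands an aldehyde with its carbon-oxygen double bond, C4-O6. The right-hand side of each member is a single bicyclic molecule. It has two bonds that the left-hand side lacks: C2-C4 and C8-O6 form. No pair of bonded atoms comes apart, but three double bonds are gone: C2-C7 drops to a single bond, C9-C8 drops to a single bond, and C4-O6 drops to a single bond. C7-C9 rises to a double bond. The atoms C2, C4, O6, C8, C9 and C7 now make up a six-membered ring, across which the methylene carbon of the old ring links C2 and C8. The one group that is changed is the substituent on C4: the methyl group in the methyl member, the trifluoromethyl group in the trifluoromethyl member. On both sides it sits on C4 itself, an atom whose bonds change. On the left, C4 carries the double bond to O6; on the right, the single bond to O6 and the new bond to C2.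

The reaction energies compared come from the single level B3LYP-D3(BJ)/def2-SVP, for the gas phase; either member's reaction energy is a difference between the separate, relaxed molecules of the two sides: right-hand side less left-hand side; the structures of reactants and products were optimised once, at B3LYP-D3(BJ)/def2-SVP, and their harmonic frequencies come from that level too; lower means more negative or less positive, and a lower member is named only where the two differ by more than 1.0 kcal/mol; the conditions behind a free energy are an ideal gas at 1 atm for each molecule, and 298.15 K; two molecules end as one in both reactions: translation and rotation are given up for vibration, a loss of entropy that the free energy counts and the electronic energy does not.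

In electronic energy the reaction energy of the methyl member is -4.1 kcal/mol and that of the trifluoromethyl member -11.1 kcal/mol; the trifluoromethyl member's reaction energy is the lower of the two, by 7.0 kcal/mol.

In free energy the methyl member shows a reaction energy of 14.6 kcal/mol, the trifluoromethyl member one of 7.8 kcal/mol, so that the trifluoromethyl member lies 6.8 kcal/mol lower.

The difference, the trifluoromethyl member's reaction energy less the methyl member's, is itself a reaction energy: that of a formal exchange, the trifluoromethyl member's reaction run forwards and the methyl member's run backwards.

The step from electronic energy to free energy changes the reaction energy of the methyl member by +18.7 kcal/mol and that of the trifluoromethyl member by +18.9 kcal/mol; the difference reads -7.0 kcal/mol in electronic energy and -6.8 kcal/mol in free energy and so changes by 0.2 kcal/mol.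

For this class the count runs over 479 pairs, which draw on 470 reactions: one reaction energy shifts by 18.9 kcal/mol and a pair's difference by 0.3 kcal/mol (median sizes); in eight pairs out of ten the difference changes by 0.7 kcal/mol at most; a lower member is named in electronic energy in 337 pairs; in free energy that member stays lower in 317, gives way in none, and the call is too close in 20; this pair is part of that count.

In the case of one more pair from this class, take the difference as it stands in electronic energy and use that value in free energy: eight pairs out of ten stay within 0.7 kcal/mol; in 317 of the 337 ranked pairs the lower member stays the same; single reaction energies are shifted at least twice as much, 18.9 kcal/mol against 0.3 kcal/mol in the median; the accuracy of the harmonic treatment is not what these counts test.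

For this pair the rule is off by 0.2 kcal/mol, a miss within the 0.7 kcal/mol that covers eight pairs in ten; in electronic energy as in free energy, the lower reaction energy belongs to the trifluoromethyl member.

How often such an estimate holds was counted on some computed cases of the class; for further cases it may hold less often.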